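The alkene `CC(=O)N(C)[C:6](C)=[CH2:4]` has two plainly different ends. C4 is a bare methylene end, with two hydrogens on it. C6 carries a methyl group and a nitrogen, and that nitrogen carries a second methyl group and an acetyl group. The partner is peracetic acid, `C[C:7](=[O:10])[O:3][OH:2]`. Its O2 holds H2 and is joined to O3, O3 is joined to C7, and C7 carries a methyl group and the carbonyl oxygen O10. Both molecules are neutral as drawn, and so are both products.

The whole step as drawn is `CC(=O)N(C)[C:6](C)=[CH2:4].C[C:7](=[O:10])[O:3][OH:2]>>CC(=O)N(C)[C@@:6]1(C)[CH2:4][O:2]1.C[C:7]([OH:10])=[O:3]`.

Reading across the arrow, O2 leaves the acid and ends up on both alkene carbons. At the alkene, C4-O2 forms, C6-O2 forms, and C4-C6 drops to a single bond. In the peroxide link, O2-O3 breaks. H2 needs a new home as well: O2-H2 breaks and H2-O10 forms in the same step. That leaves the acid part to reorganise, as O3-C7 rises to a double bond and C7-O10 drops to a single bond. O10 is now the hydroxyl oxygen and O3 the carbonyl oxygen of acetic acid, `CC(=O)O`.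

The other product, `CC(=O)N(C)[C@@:6]1(C)[CH2:4][O:2]1`, is an epoxide, a three-membered ring of two carbons and one oxygen. In it, C6 holds four different groups: the methyl group, the nitrogen, C4 and O2. Counting up the drawing, three bonds form, two break and three change order. How high is the climb for all of that?

Energies are electronic, at B3LYP-D3(BJ)/def2-SVP; the barrier is counted from the complex of the two partners; each number in a solvent rests on single points at the gas-phase geometries and is set against the gas phase; 0.5 kcal/mol or less counts as about the same. For this step the calculation gives a barrier of 21.7 kcal/mol in the gas phase. For acetonitrile, the conductor-like model lowers the barrier by 2.0 kcal/mol; SMD lowers it by 1.4 kcal/mol. For toluene, the conductor-like model lowers the barrier by 1.1 kcal/mol; SMD lowers it by 0.7 kcal/mol. In the conductor-like model the barrier comes out 0.9 kcal/mol lower in acetonitrile than in toluene. By charge is meant the IAO charge. The named atoms as drawn are C4 and C6 of the alkene, O2 and O3 of the peroxide link, H2 on O2, and C7 and O10 of the acid's carbonyl group; at them C4-O2, C6-O2 and H2-O10 form, O2-H2 and O2-O3 break, C4-C6 and C7-O10 drop to single bonds, and O3-C7 rises to a double bond. The named atoms bear 0.20 e more charge, whatever its sign, at the transition state than at the reactant end of the path. Take the 2,962 steps computed alike whose named atoms bear over 0.10 e more charge, signs aside, at the transition state: in every 100 of them acetonitrile in the conductor-like model lowers the barrier in 71, leaves it about the same in 20 and raises it in 9; this step is among the 71 with the lower barrier; in SMD acetonitrile lowers this step's barrier.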